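Start with what sits around the reacting atoms in `CC(C)[CH2:8]/[CH:7]=[CH:5]\[CH:4]=[CH2:6]`. C8 is a saturated carbon that carries an isopropyl group, the hydrogen H8 and the vinylic carbon C7. From C7 the chain runs through C5 and C4 to C6, an unsubstituted methylene end. The C7-C5 double bond is drawn cis, so C8 and C4 stand on the same side of it. The product is `CC(C)/[CH:8]=[CH:7]/[CH:5]=[CH:4]\[CH3:6]`, in which H8 is part of a methyl group at C6 and the isopropyl group hangs on a vinylic C8.

Reading one drawing against the other, the whole step is `CC(C)[CH2:8]/[CH:7]=[CH:5]\[CH:4]=[CH2:6]>>CC(C)/[CH:8]=[CH:7]/[CH:5]=[CH:4]\[CH3:6]`. H8-C8 breaks and H8-C6 forms. C8-C7 rises to a double bond, and C5-C4 rises to a double bond. C7-C5 drops to a single bond, and C4-C6 drops to a single bond. One hydrogen changes its carbon, and the diene unit is moved along the chain by one position.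

For a chemist who wants to use a computed number, the questions are practical. How high is the barrier for this hydrogen transfer? By how much does that number differ when the same structures are evaluated at another level? What does the dispersion term contribute here?

The saddle point and the minima on both sides were optimised at B3LYP-D3(BJ)/def2-SVP, and every other level is a single point on those structures. As a convention, what follows is electronic energy at B3LYP-D3(BJ)/def2-SVP in the gas phase wherever nothing else is named, with each barrier counted from the reactant at its lowest located minimum.

The shifts come before the barriers, beginning with the dispersion term. At B3LYP-D3(BJ)/def2-SVP, in electronic energy, the D3(BJ) dispersion term moves the barrier, counted from the reactant at its lowest located minimum, by 0.8 kcal/mol, which counts as about the same. Next is the other small basis set, again free of the dispersion term: in electronic energy in the gas phase, the change from B3LYP-D3(BJ)/def2-SVP to B3LYP/6-31G(d)//B3LYP-D3(BJ)/def2-SVP raises the barrier, counted from the reactant at its lowest located minimum, by 2.0 kcal/mol. With the dispersion term kept and the basis set changed, in electronic energy in the gas phase, the change from B3LYP-D3(BJ)/def2-SVP to B3LYP-D3(BJ)/def2-TZVP//B3LYP-D3(BJ)/def2-SVP raises the barrier, counted from the reactant at its lowest located minimum, by 1.4 kcal/mol. Then come the two remaining levels. In electronic energy in the gas phase, the change from B3LYP-D3(BJ)/def2-SVP to PBE0-D3(BJ)/def2-SVP//B3LYP-D3(BJ)/def2-SVP lowers the barrier, counted from the reactant at its lowest located minimum, by 1.9 kcal/mol. In electronic energy in the gas phase, the change from B3LYP-D3(BJ)/def2-SVP to ωB97X-D/6-311+G(d,p)//B3LYP-D3(BJ)/def2-SVP raises the barrier, counted from the reactant at its lowest located minimum, by 3.0 kcal/mol.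

Now the barriers themselves for this one hydrogen transfer from C8 to C6: with the saddle point and the minima on both sides kept as optimised at B3LYP-D3(BJ)/def2-SVP, the barrier in electronic energy above the reactant at its lowest located minimum in the gas phase comes to 35.1 kcal/mol at B3LYP-D3(BJ)/def2-SVP, 37.1 kcal/mol at B3LYP/6-31G(d), 35.9 kcal/mol at B3LYP/def2-SVP, 36.5 kcal/mol at B3LYP-D3(BJ)/def2-TZVP, 33.2 kcal/mol at PBE0-D3(BJ)/def2-SVP and 38.0 kcal/mol at ωB97X-D/6-311+G(d,p).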